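What stands on and next to the atoms that react? The ring `O=[S:4]1(=O)[CH2:5][C:7](Cl)=[C:8](C(F)F)[CH2:9]1` has five members: S4, C5, C7, C8 and C9. Sulfur S4 carries two oxygens, each doubly bonded, and its other two bonds go to the methylene carbons C5 and C9. C7 bears a chlorine and C8 a difluoromethyl group, and these two carbons share the one double bond of the ring.

Are the two methylene carbons alike? Each sits between S4 and a doubly bonded carbon, yet their neighbours differ: C5 is bound to C7 with its chlorine, and C9 is bound to C8 with its difluoromethyl group. So the two carbon-sulfur bonds of the ring are different bonds as drawn.

What does the ring become? The reaction as drawn is `O=[S:4]1(=O)[CH2:5][C:7](Cl)=[C:8](C(F)F)[CH2:9]1>>O=[S:4]=O.FC(F)[C:8]([C:7](Cl)=[CH2:5])=[CH2:9]`. One molecule gives two: `O=[S:4]=O`, which holds S4 and both oxygens, and the open-chain diene `C=C(Cl)C(=C)C(F)F`.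

Which bonds change? C5-S4 breaks, and C9-S4 breaks in the same step. C5-C7 rises to a double bond, C8-C9 rises to a double bond, and C7-C8 drops to a single bond. Every one of these bonds joins atoms that are already neighbours in the ring, and no pair of atoms that stood apart becomes bonded.

What stays in place? The chlorine remains on C7, the difluoromethyl group remains on C8, and S4 keeps both of its oxygens. C5 and C9 become the two methylene ends of the diene, and C7 and C8 form its middle.

How high is the saddle point on this path?

Each number in a solvent rests on single points at the gas-phase geometries, in electronic energy at B3LYP-D3(BJ)/def2-SVP, and is set against the gas phase; the barrier is counted from the minimum at the reactant end of the path; up to 0.5 kcal/mol counts as about the same. For this ring opening the calculation finds a barrier of 21.4 kcal/mol in the gas phase.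

Acetonitrile raises the barrier by 1.2 kcal/mol in the conductor-like model and raises it by 1.4 kcal/mol in SMD. Toluene raises the barrier by 0.8 kcal/mol in the conductor-like model and raises it by 0.8 kcal/mol in SMD. Acetonitrile and toluene leave the barrier about where the other does, 0.4 kcal/mol apart, both in the conductor-like model.

The charges are IAO charges. The labelled atoms are S4, C5, C7, C8 and C9 of the ring as drawn: at them C5-S4 breaks, C9-S4 breaks, C5-C7 rises to a double bond, C8-C9 rises to a double bond and C7-C8 drops to a single bond. The labelled atoms bear 0.63 e less charge, whatever its sign, at the transition state than at the reactant end of the path. Take 100 steps computed alike whose labelled atoms bear over 0.10 e less charge, signs aside, at the transition state: acetonitrile in the conductor-like model lowers the barrier in 31 of them, leaves it about the same in 35 and raises it in 34; this step is among the 34 with the higher barrier; in SMD acetonitrile raises this step's barrier. On the same geometries the more reliable ωB97M-V/def2-TZVP gives this step a gas-phase barrier of 35.2 kcal/mol.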